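`COC(=O)[C:5]1=[C:1](OC(C)C)[CH2:9][S:8](=O)(=O)[CH2:4]1`

Bonds to track: C9-S8, C4-S8, C9-C1, C5-C4 and C1-C5, all in this reaction: `COC(=O)[C:5]1=[C:1](OC(C)C)[CH2:9][S:8](=O)(=O)[CH2:4]1>>COC(=O)[C:5]([C:1](OC(C)C)=[CH2:9])=[CH2:4].O=[S:8]=O`. As drawn, from left to right, this step is a cheletropic loss of sulfur dioxide from a 3-sulfolene to a diene.

The reactant is a five-membered ring; reading round it gives C5, C1, C9, S8, C4 and back to C5. S8 is the sulfone sulfur: it carries two doubly bonded oxygens and has two ring bonds, one to C9 and one to C4. C9 and C4 are both methylene carbons with two hydrogens each, and each links sulfur to one carbon of the ring double bond. That double bond joins C5 and C1, and neither of these carbons bears a hydrogen. C1 carries an isopropoxy group through its oxygen. C5 carries a methyl ester through the carbonyl carbon. So C9 is the methylene on the isopropoxy side of the ring and C4 the one on the ester side. The molecule has no formal charges. Neither substituent has a bond on the list of changes; the isopropyl carbons and the methoxy group of the ester stay as drawn.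

Now the changes. C9-S8 breaks and C4-S8 breaks, which takes sulfur out and opens the ring. Those are the two bonds that break, and as drawn no bond forms between atoms that were unbonded; the other three bonds change order. C9-C1 rises to a double bond, C5-C4 rises to a double bond, and C1-C5 drops to a single bond. S8 departs with its two oxygens as sulfur dioxide, `O=S=O`, bonded to carbon nowhere. The other product is the open-chain diene `[CH2:9]=[C:1](OC(C)C)[C:5](=[CH2:4])C(=O)OC`, with C9 and C4 now terminal methylenes, the isopropoxy group on C1 and the methyl ester on C5.

Geometries from B3LYP-D3(BJ)/def2-SVP; on them electronic energies in the gas phase, barriers from the reactant at its lowest located minimum. The barrier of this step: 31.8 kcal/mol at M06-2X/def2-TZVP; 33.5 kcal/mol at ωB97M-V/def2-TZVP; the move, +1.7 kcal/mol. Its class, 477 steps computed alike, has a median of +2.1 kcal/mol for that change, with eight of ten from +1.7 kcal/mol to +2.7 kcal/mol: this step lies at the lower edge of that span. The barrier at M06-2X/def2-TZVP with the class's median added came within 0.6 kcal/mol of the barrier at ωB97M-V/def2-TZVP in eight of ten or more of these steps: allow for as much on a next step of the class. For this step too the sum came within the allowance: 33.9 kcal/mol, 0.4 kcal/mol from its barrier at ωB97M-V/def2-TZVP.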